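`Fc1ccccc1[C:2]1=[C:9](C(F)(F)F)[C@@H:6]2CC[C@H:8]1[C:4]2=[O:7]`

We have two bonds to break on this board, C8-C4 and C6-C4, and both of them end at the same carbon, C4, the carbonyl carbon that carries O7. Let us write the whole step out: `Fc1ccccc1[C:2]1=[C:9](C(F)(F)F)[C@@H:6]2CC[C@H:8]1[C:4]2=[O:7]>>[O+:7]#[C-:4].Fc1ccccc1[C:2]1=[CH:8]CC[CH:6]=[C:9]1C(F)(F)F`. As drawn, from left to right, this step is a cheletropic loss of carbon monoxide from a cyclic ketone to a diene.

We read the reactant slowly. One ring has six atoms, two of them methylene carbons, and a carbonyl bridge spans it. A second ring, running through that bridge, has five atoms. C4 is the bridge itself, joined to C6 and to C8, and each of those two carbons carries one hydrogen. C2 and C9 are joined by the drawn double bond. C2 bears the fluorophenyl group, and C9 bears the trifluoromethyl group.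

Now we take C4 and O7 away and look at what the drawing leaves behind. C4 and O7 depart as carbon monoxide, with a triple bond drawn between them. The six-membered ring stays, and its bonds are redrawn. C8-C2 rises to a double bond, C9-C6 rises to a double bond, and C2-C9 drops to a single bond.

Two things are open for us: where the transition state lies, and in what order the two bonds to C4 go. We need our conventions on the board for both. Unless something else is named, an energy here is an electronic energy at B3LYP-D3(BJ)/def2-SVP in the gas phase and a barrier is counted from the minimum at the reactant end of the path. The bond orders are of Wiberg's kind, in the IAO basis and the charges are IAO charges.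

Our eye goes to C4 and its two neighbours, C8 and C6. 2% into the stretch of the path in which the bonds change, the electronic energy at B3LYP-D3(BJ)/def2-SVP in the gas phase stands at 9.6 kcal/mol above the minimum at the reactant end of the path; C8-C4 is 1.61 Å long (bond order 0.86), C6-C4 is 1.62 Å long (0.85).

Where does the transition state lie? The transition state comes at 50% of the stretch of the path in which the bonds change.

How far have the bonds come there? Judged by how far the bond changes have come at the transition state, 58% on average (under 40% early, over 60% late), the transition state is central; the per cent of the stretch says where it lies on the way, which is another measure.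

How high is that saddle point? We read off a 35.6 kcal/mol barrier above the minimum at the reactant end of the path, in electronic energy at B3LYP-D3(BJ)/def2-SVP in the gas phase. Right beside that figure we write a 38.3 kcal/mol barrier above the minimum at the reactant end of the path, in electronic energy at ωB97M-V/def2-TZVP//B3LYP-D3(BJ)/def2-SVP in the gas phase.

We go back to C4 and follow its contacts to C8 and C6 on the far side of the saddle point. 77% into the stretch of the path in which the bonds change, the electronic energy at B3LYP-D3(BJ)/def2-SVP in the gas phase stands at 28.8 kcal/mol above the minimum at the reactant end of the path; C8-C4 is 2.38 Å long (bond order 0.14), C6-C4 is 2.41 Å long (0.13).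

At 77% of that stretch the path is not yet at its end: the energy there lies 20.1 kcal/mol above the minimum at the product end of the path. The calculation gives an 8.7 kcal/mol reaction energy between the minima at the two ends of the path, in electronic energy at B3LYP-D3(BJ)/def2-SVP in the gas phase.

Do C8-C4 and C6-C4 go one after the other, or together? Along the path C6-C4 and C8-C4 change together.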